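A: In `CO[C:6]1=[C:8]([N+](=O)[O-])[CH2:2][N:7]=[N:4][CH2:1]1>>CO[C:6]([C:8]([N+](=O)[O-])=[CH2:2])=[CH2:1].[N:7]#[N:4]` two bonds have to break, C2-N7 and C1-N4, and no pair of unbonded atoms gets a new bond.

B: What does the ring look like as drawn?

A: It has six atoms, running C6, C8, C2, N7, N4, C1 and closing from C1 back to C6. C6 bears the methoxy group and C8 bears the nitro group, and these two carbons share the ring's carbon-carbon double bond. C2 and C1 are methylene carbons, each joined to one atom of the nitrogen-nitrogen double bond.

B: So the two bonds that must break flank the nitrogen pair. Are they alike?

A: As drawn they differ. C2 is attached to C8, the carbon with the nitro group, and C1 is attached to C6, the carbon with the methoxy group.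

B: What is left once both are cut?

A: N7 and N4 leave the ring as `[N:7]#[N:4]`, and N4-N7 rises to a triple bond. The four carbons stay linked as a chain, C2, C8, C6, C1. C2-C8 rises to a double bond, C6-C1 rises to a double bond, and C8-C6 drops to a single bond. That chain is the diene `C=C(OC)C(=C)[N+](=O)[O-]`, with a double bond at each end and a single bond in the middle.

B: Does anything else change?

A: The methoxy group and the nitro group keep all their bonds, and the nitro group has its formal plus on nitrogen and its formal minus on one oxygen on both sides of the arrow. No hydrogen moves either: C1 and C2 are methylene carbons in the ring and in the diene.

B: Then how high is the pass from the ring to the diene and dinitrogen?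

A: Each number in a solvent rests on single points at the gas-phase geometries, in electronic energy at B3LYP-D3(BJ)/def2-SVP, and is set against the gas phase; the barrier is counted from the minimum at the reactant end of the path; up to 0.5 kcal/mol counts as about the same.

B: For the break-up of this ring the calculation finds a barrier of 9.4 kcal/mol in the gas phase.

A: For acetonitrile, the conductor-like model raises the barrier by 2.9 kcal/mol; SMD raises it by 3.8 kcal/mol.

B: For toluene, the conductor-like model raises the barrier by 1.6 kcal/mol; SMD raises it by 2.0 kcal/mol.

A: In the conductor-like model the barrier comes out 1.3 kcal/mol higher in acetonitrile than in toluene.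

B: The charges are IAO charges.

A: The labelled atoms are the six ring atoms as drawn, C1, C2, C6, C8, N4 and N7: C2-N7 and C1-N4 break, N4-N7 rises to a triple bond, C2-C8 and C6-C1 each rise to a double bond, and C8-C6 drops to a single bond.

B: The labelled atoms bear about as much charge, whatever its sign, at the transition state as at the reactant end of the path.

A: Of every 100 steps computed alike whose labelled atoms bear about as much charge, signs aside, at the transition state, acetonitrile in the conductor-like model lowers the barrier in 54, leaves it about the same in 33 and raises it in 13: this step is one of the 13 with the higher barrier; in SMD acetonitrile raises this step's barrier.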